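What happens to the bonds of this substituted ring when it gives up its sulfur, and what can the calculation tell me about a further step of the same kind?

Begin with what sits at the reacting atoms in the drawing: `C[C@H:5]1[CH:8]=[C:9](c2ccc(F)cc2)[CH2:3][S:7]1(=O)=O>>C/[CH:5]=[CH:8]/[C:9](c1ccc(F)cc1)=[CH2:3].O=[S:7]=O`

The step drawn here, read from left to right, is a cheletropic loss of sulfur dioxide from a 3-sulfolene to a diene.

On the left stands one molecule, a five-membered ring made of S7, C5, C8, C9 and C3. S7 is the one ring atom that is no carbon, and it carries two oxygens, each drawn with a double bond. Its two carbon neighbours differ. C5 bears a methyl group and one hydrogen, and it is a stereocentre with a defined configuration as drawn. C3 is a methylene group with two hydrogens. Between these two neighbours lies the ring's carbon-carbon double bond, joining C8, which carries one hydrogen, to C9, which carries a para-fluorophenyl group.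

On the right stand two molecules. One is an open chain of four carbons in the order C5, C8, C9, C3, with the methyl group on C5, the para-fluorophenyl group on C9, and C3 as a methylene end. The other is sulfur dioxide, made of S7 and its two oxygens.

Reading across, C5-S7 breaks and C3-S7 breaks. No two atoms that stand apart on the left are bonded on the right. C5-C8 rises to a double bond, drawn trans, with the methyl group and C9 on opposite sides. C9-C3 rises to a double bond. C8-C9 drops to a single bond. C5, now a doubly bonded carbon, is no stereocentre on the right.

Electronic energies in the gas phase are used throughout; the geometries come from B3LYP-D3(BJ)/def2-SVP and stay the same at both levels; reaction energies are differences between the separate, relaxed molecules of the two sides.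

The reaction energy of this step is 17.8 kcal/mol at M06-2X/def2-TZVP, 18.2 kcal/mol at ωB97M-V/def2-TZVP, a shift of +0.4 kcal/mol.

Within the class, over 493 counted steps, shifts run from +0.4 kcal/mol to +1.5 kcal/mol in eight cases of ten, with a median of +0.8 kcal/mol; this step is among those counted and lies at the lower end of that span.

With a further step of this class in hand, add 0.8 kcal/mol to its reaction energy at M06-2X/def2-TZVP to estimate the one at ωB97M-V/def2-TZVP, with a margin of 0.7 kcal/mol, as far as that span reaches from the median; the margin tells how well the one level can stand in for the other in this class, not how accurate either is.

This step by the rule: 17.8 kcal/mol plus 0.8 kcal/mol comes to 18.6 kcal/mol, where ωB97M-V/def2-TZVP gives 18.2 kcal/mol, 0.4 kcal/mol away, inside the margin.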